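`C[n:3]1[n:5][n:4][c:6](CC2CCCC2)[n:8]1>>C[N-:3][N+:8]#[C:6]CC1CCCC1.[N:5]#[N:4]` is the cyclopentyl member, and `CCC(=O)C[c:6]1[n:4][n:5][n:3](C)[n:8]1>>CCC(=O)C[C:6]#[N+:8][N-:3]C.[N:4]#[N:5]` is the propanoyl member. The two reactions shown share their class: either one, taken from left to right as drawn, is a loss of dinitrogen from a 2-substituted tetrazole to a nitrile imine.

In both reactions one molecule stands on the left-hand side: a tetrazole ring of the five atoms N3, N5, N4, C6 and N8, with a methyl group on N3 and a methylene carbon on C6. Both right-hand sides hold two molecules. One is dinitrogen, built from N4 and N5. The other is an open chain running from the methylene carbon through C6 and N8 to N3, with a positive formal charge on N8 and a negative formal charge on N3. Two ring bonds are gone, C6-N4 and N3-N5. The right-hand side draws C6-N8 and N5-N4 as triple bonds, where the left-hand side has ring bonds between the same atoms. The changed group is the one attached to the methylene carbon: a cyclopentyl ring in the cyclopentyl member, and a propanoyl group, joined through its carbonyl carbon, in the propanoyl member. The methylene carbon stands between this group and C6 on both sides of each reaction, which places the group one atom away from C6, an atom whose bonds change.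

Right-hand side less left-hand side, taken between the separate, relaxed molecules of the two sides: that is either member's reaction energy; gas phase and electronic energy are common to the four reaction energies; a difference of 1.0 kcal/mol or less is too close to call; above that, the lower reaction energy is the more negative or less positive one; the same structures, those optimised at B3LYP-D3(BJ)/def2-SVP, are used at both levels. At B3LYP-D3(BJ)/def2-SVP the reaction energy of the cyclopentyl member is 27.1 kcal/mol and that of the propanoyl member 27.8 kcal/mol; the two differ by 0.7 kcal/mol: too close to call. The cyclopentyl member has a reaction energy of 27.3 kcal/mol at ωB97M-V/def2-TZVP, the propanoyl member one of 28.4 kcal/mol, so that the cyclopentyl member lies 1.1 kcal/mol lower. The difference, the propanoyl member's reaction energy less the cyclopentyl member's, is itself a reaction energy: that of a formal exchange, the propanoyl member's reaction run forwards and the cyclopentyl member's run backwards. Between B3LYP-D3(BJ)/def2-SVP and ωB97M-V/def2-TZVP the shifts in reaction energy are +0.2 kcal/mol for the cyclopentyl member, +0.6 kcal/mol for the propanoyl member; the difference was +0.7 kcal/mol and becomes +1.1 kcal/mol: a change of 0.4 kcal/mol. In this class, where 46 pairs of 46 reactions are counted, a reaction energy shifts by 0.7 kcal/mol in the median, a difference by 0.6 kcal/mol (sizes only); eight in ten differences change by 1.1 kcal/mol at most; 29 pairs can be ranked at B3LYP-D3(BJ)/def2-SVP, and at ωB97M-V/def2-TZVP the ranking is unchanged in 23, reversed in none and lost, as too close, in 6; this pair is one of the pairs counted for the class. Looking ahead to the next pair of this class, estimate the difference at ωB97M-V/def2-TZVP by the one at B3LYP-D3(BJ)/def2-SVP; eight times out of ten the two lie within 1.1 kcal/mol; in 23 of the 29 ranked pairs the lower member stays the same; single reaction energies are shifted more, but less than twice as much: 0.7 kcal/mol against 0.6 kcal/mol in the median; what is measured is the change of level, not the error of either level. The rule, applied to this pair, misses by 0.4 kcal/mol, within the 1.1 kcal/mol allowed; and a ranking is possible at ωB97M-V/def2-TZVP (the cyclopentyl member lower) but not at B3LYP-D3(BJ)/def2-SVP.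

How often such an estimate holds was counted on some computed cases of the class; for further cases it may hold less often.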